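Which bonds have to be made and broken in `Fc1ccccc1[C:3]#[N+:1][S-:5].C/[CH:6]=[CH:7]\C=O>>C[C@@H:6]1[C:3](c2ccccc2F)=[N:1][S:5][C@@H:7]1C=O`? As drawn, from left to right, this step is a 1,3-dipolar cycloaddition of a nitrile sulfide to an alkene. C3-C6 and S5-C7 are the two bonds to make. Nothing is lost outright: C3-N1 goes from the triple bond drawn on the left to the double bond drawn on the right, and C6-C7 drops to a single bond. The three-atom unit of the left-hand molecule runs C3, N1, S5, with the formal plus charge on N1 and the formal minus charge on S5. C3 carries a phenyl ring, and that ring has fluorine on the carbon next to the one joined to C3, the ortho position. The other molecule is a four-carbon aldehyde with its carbon-carbon double bond between C6 and C7. C6 bears a methyl group and one hydrogen; C7 bears the formyl group and one hydrogen. The double bond is drawn cis, with the methyl and formyl groups on the same side of C6-C7. The labels pair the ends: C3 bonds to the methyl-bearing C6, and S5 bonds to the formyl-bearing C7. What is new in the product is a five-membered ring of C3, N1, S5, C7 and C6, three atoms from the left-hand molecule and two from the aldehyde, and the formal charges are gone. C6 and C7 are now stereocentres, each with its configuration specified in the drawing. Electronic energies in the gas phase, barriers from the separated molecules; both levels on geometries from B3LYP-D3(BJ)/def2-SVP. The barrier of this step: 8.5 kcal/mol at M06-2X/def2-TZVP; 6.8 kcal/mol at ωB97M-V/def2-TZVP; the move, -1.7 kcal/mol. The class's own record, 462 steps computed alike: a median move of -1.4 kcal/mol, eight of ten from -2.1 kcal/mol to -0.9 kcal/mol: this step lies inside that span. What to allow for on a next step of this class computed alike: 0.7 kcal/mol around the barrier at M06-2X/def2-TZVP with the class's median added, as in eight of ten or more of these steps. On this step itself 8.5 kcal/mol with the median added gives 7.1 kcal/mol, 0.3 kcal/mol from the 6.8 kcal/mol at ωB97M-V/def2-TZVP: within that allowance; without the median added the miss is 1.7 kcal/mol; this step is itself among the 462 steps counted.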